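`COC(=O)C[N+:7](=[CH2:5])[O-:1].Fc1cccc([C:9]#[CH:4])c1>>COC(=O)C[N:7]1[CH2:5][C:9](c2cccc(F)c2)=[CH:4][O:1]1`

`c1ccc([N+:7](=[CH2:5])[O-:1])cc1.Fc1cccc([C:9]#[CH:4])c1>>Fc1cccc([C:9]2=[CH:4][O:1][N:7](c3ccccc3)[CH2:5]2)c1`

The two reactions shown share their class: either one, taken from left to right as drawn, is a 1,3-dipolar cycloaddition of a nitrone to an alkyne.

The single change between the two structures is the group on N7: a (methoxycarbonyl)methyl group in the (methoxycarbonyl)methyl member, a phenyl group in the phenyl member. The left-hand side of each reaction holds two separate molecules. One is the nitrone, in which N7 is joined to the methylene carbon C5 by a double bond and to O1 by a single bond, with a formal positive charge on N7 and a formal negative charge on O1. The other is the alkyne, in which C9 and C4 share a triple bond; C9 carries a fluorophenyl ring with its fluorine meta to the alkyne, and C4 carries hydrogen. The right-hand side of each reaction is one molecule. C5-C9 is a new bond, and O1-C4 is a new bond. They close a five-membered ring of O1, N7, C5, C9 and C4. No connection between labelled atoms is gone: C5-N7 drops to a single bond, C9-C4 drops to a double bond, and the formal charges on N7 and O1 are absent. The varied group stands directly on N7 on both sides, and N7 is a ring atom on the right-hand side. In the (methoxycarbonyl)methyl member, a methylene carbon is bonded to N7 and bears the ester group. In the phenyl member, a ring carbon is bonded to N7.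

Lower means more negative or less positive, and a lower member is named only where the two differ by more than 1.0 kcal/mol; structures are not part of the comparison: reactants and products are those optimised at B3LYP-D3(BJ)/def2-SVP for both levels; what is compared throughout is the electronic reaction energy in the gas phase; one definition serves both members: right-hand side less left-hand side, taken between the separate, relaxed molecules of the two sides. Taken at B3LYP/def2-SVP, the reaction energy is -44.9 kcal/mol in the (methoxycarbonyl)methyl member's case and -49.4 kcal/mol in the phenyl member's; the phenyl member's reaction energy is the lower of the two, by 4.5 kcal/mol. At B3LYP-D3(BJ)/def2-SVP, -54.9 kcal/mol is computed as the reaction energy of the (methoxycarbonyl)methyl member, -55.6 kcal/mol as that of the phenyl member; with a difference of 0.7 kcal/mol no lower member is named. The difference, the phenyl member's reaction energy less the (methoxycarbonyl)methyl member's, is itself a reaction energy: that of a formal exchange, the phenyl member's reaction run forwards and the (methoxycarbonyl)methyl member's run backwards. The step from B3LYP/def2-SVP to B3LYP-D3(BJ)/def2-SVP changes the reaction energy of the (methoxycarbonyl)methyl member by -10.0 kcal/mol and that of the phenyl member by -6.2 kcal/mol: the difference goes from -4.5 kcal/mol to -0.7 kcal/mol, a change of 3.8 kcal/mol. In this class, where 482 pairs of 461 reactions are counted, 0.6 kcal/mol is the median size of a difference's change, 6.6 kcal/mol that of a reaction energy's shift; in eight pairs out of ten the change is 1.2 kcal/mol or less; a lower member can be named at B3LYP/def2-SVP in 345 pairs: at B3LYP-D3(BJ)/def2-SVP the same member is lower in 291, the other in 1, and the call is too close in 53; this pair was itself counted for the class. Looking ahead to the next pair of this class, estimate the difference at B3LYP-D3(BJ)/def2-SVP by the one at B3LYP/def2-SVP; eight times out of ten the two lie within 1.2 kcal/mol; of the 345 ranked pairs the ranking survives in 291; single reaction energies are shifted at least twice as much, 6.6 kcal/mol against 0.6 kcal/mol in the median; agreement between the two settings is counted; the accuracy of either level is a separate matter. Held against that rule, this pair's difference changes by 3.8 kcal/mol, outside the rule's 1.2 kcal/mol; the ranking that can be given at B3LYP/def2-SVP, with the phenyl member lower, is too close to call at B3LYP-D3(BJ)/def2-SVP.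

How often such an estimate holds was counted on some computed cases of the class; for further cases it may hold less often.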